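Let us read the changing bonds straight off the drawing: `C[N:2]([NH:8][C:3](N)=O)[CH3:1]>>[H]/[N:8]=[N+:2](\C)[CH2-:1].N[CH:3]=O`. On the left we have one molecule, a urea whose one nitrogen carries a dimethylamino group. On the right we have formamide and a fragment with a formally positive nitrogen between a methylene carbon and an imine nitrogen. As drawn, C3-H1 forms, while C1-H1 breaks and N8-C3 breaks. In the calculation, the product end of the path is one complex in which the product molecules lie side by side.

The Wiberg bond orders (IAO basis, at B3LYP-D3(BJ)/def2-SVP) of the bonds that change, each at the reactant end of the path, at the transition state and at the product end: C3-H1 0.00, 0.50, 0.88; C1-H1 0.94, 0.42, 0.00; N8-C3 1.11, 0.43, 0.01; C1-N2 1.01, 1.26, 1.46; N2-N8 1.01, 1.22, 1.39.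

H1 starts on a methyl carbon of the dimethylamino group and ends on the carbonyl carbon, and the reacting atoms form a ring of five at the transition state. In the mode that belongs to the single imaginary frequency of 1149i cm-1 at the transition state, C3-H1 has the largest share of the stretching of the three forming and breaking bonds: 52%.

Atom by atom, the IAO charge, at B3LYP-D3(BJ)/def2-SVP, in e at the reactant end of the path, the transition state, the product end: C1 -0.28, -0.24, -0.34; H1 0.10, 0.06, 0.10; C3 0.49, 0.35, 0.31; N8 -0.28, -0.40, -0.51; N2 -0.15, 0.04, 0.18.

C3 is the carbonyl carbon, with the oxygen and the amino group beside it on both sides of the arrow. For this atom we find that the largest shift toward negative charge among the named atoms on the way to the transition state is C3's: 0.14 e. N2 is the nitrogen that holds both methyl carbons and N8, and the drawing of the product gives it the formal positive charge. The computed charges show that among the named atoms N2 has become more positive by 0.19 e on the way to the transition state, more than any other. Summed without regard to sign, the charge on the named atoms is smaller at the transition state than at either end of the path.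

Both C3 and N2 are atoms at which two of the changing bonds end. The Wiberg orders of an atom's own changing bonds, summed at the reactant end of the path, then at the transition state, then at the product end: C3 (C3-H1 and N8-C3): 1.11, 0.93, 0.89, with a value at the transition state that is neither its lowest nor its highest by as much as 0.10; N2 (C1-N2 and N2-N8): 2.02, 2.48, 2.85, with a value at the transition state that is neither its lowest nor its highest by as much as 0.10.

For the passage of H1 from C1 to C3 the calculation gives a barrier in electronic energy above the minimum at the reactant end of the path at ωB97M-V/def2-TZVP//B3LYP-D3(BJ)/def2-SVP in the gas phase that comes to 76.0 kcal/mol.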